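Methyl member: `C[N+:7]([B-:8](F)(F)[CH2:5][CH:6]=[CH2:4])=[CH2:1]>>C[N:7]([B:8](F)F)[CH2:1][CH2:4][CH:6]=[CH2:5]`

Isopropyl member: `CC(C)[N+:7]([B-:8](F)(F)[CH2:5][CH:6]=[CH2:4])=[CH2:1]>>CC(C)[N:7]([B:8](F)F)[CH2:1][CH2:4][CH:6]=[CH2:5]`

As drawn, from left to right, either reaction is a transfer of the allyl group from boron to the imine carbon within the adduct of an allylborane with an imine, over a ring of six, giving an aminoborane.

Same in both: the atom labels, the reacting skeleton and the two fluorines on B8. Each reactant has B8 bonded to N7, to those fluorines and to the allyl carbon C5. The allyl chain runs C5, C6, C4, with its double bond drawn between C6 and the terminal carbon C4. N7 carries a double bond to the methylene carbon C1, and the formal charges are plus on N7 and minus on B8. In both reactions C4-C1 forms and C5-B8 breaks. C6-C5 rises to a double bond, C4-C6 drops to a single bond, and N7-C1 drops to a single bond. B8 stays joined to N7. The one change between the members is the third substituent on N7: a methyl group in the methyl member, an isopropyl group in the isopropyl member. That group sits directly on N7, an atom of the ring of six, and N7 is next to C1, which gains the new carbon-carbon bond. Each product is an uncharged aminoborane: N7 bears B8 with its two fluorines, the varied group, and C1, which starts a chain of four carbons, C1, C4, C6, C5, with a terminal double bond between C6 and C5.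

A gap is called only where it is larger than 1.0 kcal/mol; no structure is optimised anew for either level: the geometries are those of B3LYP-D3(BJ)/def2-SVP; the kind of energy and the medium stay the same throughout: electronic energy, in the gas phase; either member's barrier starts from the reactant at its lowest located minimum.

The barriers at B3LYP-D3(BJ)/def2-SVP are 5.5 kcal/mol for the methyl member and 7.1 kcal/mol for the isopropyl member, a gap of 1.6 kcal/mol with the methyl member as the lower.

At ωB97M-V/def2-TZVP the calculation gives 8.7 kcal/mol for the methyl member and 10.4 kcal/mol for the isopropyl member; the methyl member's is the lower by 1.7 kcal/mol.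

The methyl member's barrier moves by +3.2 kcal/mol from B3LYP-D3(BJ)/def2-SVP to ωB97M-V/def2-TZVP, the isopropyl member's by +3.3 kcal/mol; the isopropyl member's barrier less the methyl member's makes a gap of +1.6 kcal/mol before the change and of +1.7 kcal/mol after, a move of 0.1 kcal/mol.

Over 101 counted pairs, made of 97 reactions of this class, a barrier's move has a median size of 4.1 kcal/mol, a gap's move one of 0.4 kcal/mol, and eight of ten gaps move by no more than 0.7 kcal/mol; where the gap is called at B3LYP-D3(BJ)/def2-SVP, in 71 pairs, the order holds at ωB97M-V/def2-TZVP in 70, turns in none and is too close to call in 1; this pair is one of those counted.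

Turning to a further pair of the class, the gap at B3LYP-D3(BJ)/def2-SVP carries over to ωB97M-V/def2-TZVP as it is, within 0.7 kcal/mol in eight cases of ten; a barrier by itself moves by 4.1 kcal/mol in the median, at least twice as far as a gap (0.4 kcal/mol); none of these numbers says how accurate either level is.

Worked on this pair: a move of 0.1 kcal/mol, within the allowance of 0.7 kcal/mol; and the order stands: the lower barrier is the methyl member's at B3LYP-D3(BJ)/def2-SVP and at ωB97M-V/def2-TZVP.

How often such an estimate holds was counted on some computed cases of the class; for further cases it may hold less often.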